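`C[C@@H:4]([OH:5])[C@H:6](N)[CH:3]=O`

I begin with the bonds and commit to them. Reading the two sides of the opening step against each other, in step 1 C3-O5 forms and C6-C3 and C4-O5 break. What does that leave behind?

I draw the starting molecule, `C[C@@H](O)[C@H](N)C=O`, and put the labels on: `C[C@@H:4]([OH:5])[C@H:6](N)[CH:3]=[O:2]`. C4 carries a methyl group and the hydroxyl oxygen O5. C6 is its neighbour and carries the amino group and the aldehyde carbon C3. C3 is double-bonded to O2. Now I take the changes one by one. C6-C3 breaks, and the aldehyde carbon is cut off from the carbon skeleton. C4-O5 breaks, and in the product C4 has no oxygen on it. C3-O5 forms, and the hydroxyl group now sits on what was the aldehyde carbon.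

That gives two molecules. C3 holds its hydrogen, the carbonyl oxygen O2 and the hydroxyl oxygen O5. That is `O=CO`, formic acid. What remains is a three-carbon fragment with the amino group. C4 and C6 have each given up one bond. C4-C6 rises to a double bond. The fragment is `C/[CH:4]=[CH:6]\N`, with the methyl group on C4 and the amino group on C6. The slashes in the drawing put these two groups cis on the double bond. I check the heavy atoms against the starting molecule: four carbons, two oxygens, one nitrogen on each side. Good.

Now the saddle point. The reacting atoms are C3, O5, C4 and C6, and they form a ring of four atoms. How far apart are they? The optimised geometry has C3-O5 at 1.62 Å and C6-C3 at 1.80 Å and C4-O5 at 2.00 Å at the saddle point of step 1. I want bond orders beside the lengths. A word on what they mean here: the bond orders are of Wiberg's kind, in the IAO basis and the charges are IAO charges, at B3LYP-D3(BJ)/def2-SVP on the data set's geometries. For the two breaking bonds I find C6-C3 with a bond order of 0.58 at the saddle point of step 1 and C4-O5 with a bond order of 0.34. The forming bond is C3-O5 with a bond order of 0.64. Between the two carbons of the fragment the calculation has C4-C6 with a bond order of 1.22. What lies between this picture and the two product molecules? I have no picture of that, and I leave it open.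

I commit to that side and come to the joint.

Labels run through the whole chain; which of several like atoms carries a label into the next step is our convention and no finding.

Formic acid has two oxygens, the carbonyl O2 and the hydroxyl O5. I keep that in mind.

Now the second step. Its reactant side is the pair `C/[CH:4]=[CH:6]\N` and `[O:2]=[CH:3][OH:5]`. By the labels, in step 2 C6-C3 and C4-O2 form. C6-C3 forms between the carbon with the amino group and the acid carbon. C4-O2 forms between the carbon with the methyl group and the carbonyl oxygen. C6-C4 drops to a single bond. C3-O2 drops to a single bond. Two molecules have become one, and a ring has closed. I count it in the product: C4, O2, C3, C6. Four atoms, one of them oxygen. The product is `CC1OC(O)C1N`, with labels `C[CH:4]1[O:2][CH:3]([OH:5])[CH:6]1N`. In it O5 sits on C3 as a hydroxyl group outside the ring. The methyl group is on C4 and the amino group on C6. Which relative arrangement do the three ring carbons have? The drawing carries no stereo marks, and I leave that open too.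

At the saddle point of the second step the reacting atoms form a ring of four atoms. The computed structure shows C6-C3 at 1.87 Å and C4-O2 at 2.08 Å at the saddle point of step 2. In bond orders the two new bonds are C6-C3 with a bond order of 0.52 and C4-O2 with a bond order of 0.29. The two former double bonds stand as C6-C4 with a bond order of 1.21 and C3-O2 with a bond order of 1.24.

I close the chemistry here.

From the first structure to the last, by the labels: C3-O5 and C4-O2 are there at the end and were not at the start; C4-O5 was there at the start and is not at the end; C6-C3 breaks and forms again on the way.

Now I need heights.

All energies here are electronic energies, without zero-point or thermal corrections, at B3LYP-D3/TZVP in the gas phase; a barrier counts from the side before its step, each molecule optimised on its own.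

Energies: the RGD1 data set's own, at B3LYP-D3/TZVP; bond orders and charges: ours, at B3LYP-D3(BJ)/def2-SVP on its geometries; the set tied each saddle point to its reaction by a trained classifier and reports no path followed from any of them at a DFT level.

Each step is an entry of its own in the data set; we have joined them: one entry's product side is the next entry's reactant side, and its energies in the two entries agree within 0.05 kcal/mol. Whether a molecule would take this road, the numbers do not say.

The profile in kcal/mol, heights counted from the starting molecule: step 1, a barrier of 55.7 to a saddle point at 55.7, products at 3.0; step 2, a barrier of 53.3 to a saddle point at 56.3, product at 11.1.

My opening group of questions is about the barriers, the last side and the way back. The largest barrier is step 1's, 55.7 kcal/mol; the largest rise, 56.3 kcal/mol, runs from the starting molecule to step 2's saddle point: judged by electronic energy, no step of this chain is called the slowest. On the last side, this chain ends 11.1 kcal/mol above the starting molecule. For the two molecules in the middle, the way on from the products of step 1, 53.3 kcal/mol to get over step 2's saddle point, is higher than the way back, 52.6 kcal/mol to get over step 1's.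

My closing group is about the top of the profile and how it is built. At the top, the saddle point of step 2, 56.3 kcal/mol above the starting molecule, is the highest point of this chain. Measured as a rise, the largest rise of this chain, 56.3 kcal/mol, runs from the starting molecule to the saddle point of step 2. Built from its parts, the saddle point of step 2 lies 56.3 kcal/mol above the starting molecule: the products of step 1 lie 3.0 kcal/mol above the starting molecule, and step 2's barrier of 53.3 kcal/mol comes on top of that.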